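What the forecaster could see was the drawing of both ends of the step, the bond that forms, the level of theory and the medium. It saw no number from the calculation. The drawing is `C1CCC(/[N:7]=[CH:2]/[CH:9]=[N+:3]=[N-:6])C1>>C1CCC([n:7]2[n:6][n:3][cH:9][cH:2]2)C1`. The step drawn here, read from left to right, is a ring closure of an alpha-diazoimine to a 1,2,3-triazole.

Read from the left, N7 carries the cyclopentyl ring and is double-bonded to C2, C2 is joined to C9, and C9 is double-bonded to N3, which bears a formal positive charge and is joined to the formally negative N6. The product on the right is a five-membered triazole ring with the cyclopentyl ring on one of its nitrogens. The new bond that closes it is N7-N6, and none is drawn as breaking.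

The forecaster reasoned that the lone pair on N7 would attack N6, the negative end of the diazo group. It thought the positive charge on N3 would be neutralized as the triazole formed. The forecaster assumed the reactant at its lowest located minimum would be an extended form. It expected part of the barrier to be the cost of rotating to a curled form. It judged that cost small for a conjugated imine. It thought closures of this kind easy, so it expected a low barrier. The forecaster argued that an aromatic product and a strongly downhill step should bring the transition state early. It expected N7-N6 to be still long there, with the chain only partly bent toward the ring.

Now to the calculation, and to the road from open chain to ring. Between chain and ring, the path has a single stage. How high is the climb? Barriers are counted from the reactant at its lowest located minimum; unless something else is named they are given in electronic energy, in the gas phase, at ωB97M-V/def2-TZVP//B3LYP-D3(BJ)/def2-SVP. For this closure the calculation gives a barrier of 9.0 kcal/mol in electronic energy above the reactant at its lowest located minimum at ωB97M-V/def2-TZVP//B3LYP-D3(BJ)/def2-SVP in the gas phase. The blind forecast of 14.0 kcal/mol for the barrier in electronic energy above the reactant at its lowest located minimum at ωB97M-V/def2-TZVP//B3LYP-D3(BJ)/def2-SVP in the gas phase came out 5.0 kcal/mol too high. The step from chain to ring as a whole carries a reaction energy of -26.6 kcal/mol in electronic energy between the separate, relaxed molecules of the two sides at ωB97M-V/def2-TZVP//B3LYP-D3(BJ)/def2-SVP in the gas phase.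

Next comes the bond that closes the ring, looked at from the top of the climb. The optimised structure shows N7-N6 at 2.30 Å at the transition state. The forecast of 2.10 Å for N7-N6 came out 0.20 Å too short. The finished ring has N7-N6 at 1.34 Å at the product end of the path.

A length alone tells a bench chemist only part of the story, so the bond orders come next. Bond orders are Wiberg bond orders in the IAO basis and charges are IAO charges, at B3LYP-D3(BJ)/def2-SVP. How far has the chain travelled toward the ring at the saddle point? The closing link stands with N7-N6 with a bond order of 0.30 at the transition state, and N7-N6 stands at 20% of its change in bond order. Along the rest of the chain stand N7-C2 with a bond order of 1.74, C2-C9 with a bond order of 1.19 and N3-N6 with a bond order of 2.21. The blind forecast that the transition state would be early holds: the saddle point is early.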